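Question: for the step `C[N:1](C)[CH2:9][CH2:5][C:4](=O)O>>[CH2:5]=[CH2:9].C[N:1](C)[C:4](=O)O`, how high is the barrier, how long are N1-C4 and C9-N1 at the saddle point, and where between reactant and products does that saddle point stand?

The forecaster could see the drawn structures, the list of bonds that change, the method and the medium. It could see no energy, no length and no bond order. The drawn structures say this much. In the reactant `C[N:1](C)[CH2:9][CH2:5][C:4](=O)O` the dimethylamino nitrogen N1 is bonded to the methylene carbon C9, C9 to the methylene carbon C5, and C5 to the carboxyl carbon C4. In the products, ethene is absent from the nitrogen fragment `C[N:1](C)[C:4](=O)O`: the two methylene carbons leave as `[CH2:5]=[CH2:9]`, and N1 sits directly on C4 in `C[N:1](C)[C:4](=O)O`. So N1-C4 forms, C5-C4 breaks, C9-N1 breaks, and C9-C5 rises to a double bond. The four reacting atoms close a ring of four atoms at the transition state.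

The forecaster reasoned that a four-centre exchange of saturated single bonds is geometrically tight and electronically poorly matched, so that the barrier should be high. It thought that the substituents would help somewhat. The lone pair on the nitrogen was expected to begin engaging the electrophilic carboxyl carbon, and the oxygens were expected to take up negative charge as the neighbouring carbon-carbon bond loosens. The forecaster argued that the nitrogen would nonetheless have to pivot from one carbon to the other inside the small ring, and that the two methylene carbons would gain alkene stabilisation only gradually. On the lengths, the forecaster expected the breaking nitrogen-carbon bond to be stretched beyond a normal single bond. It expected the forming one to be still long, since the carboxyl carbon should only be beginning to pyramidalise. The forecaster judged the bond changes to be evenly advanced and guessed a central transition state.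

Bond orders (Wiberg, IAO basis) and IAO charges are ours, at B3LYP-D3(BJ)/def2-SVP on the geometries of the RGD1 data set. The saddle point and the energies are that set's own: electronic energies at B3LYP-D3/TZVP in the gas phase, each side as the set optimised it, each molecule on its own. The set assigned the saddle point to this reaction with a trained classifier, and it reports no path followed from it at a DFT level.

Geometry comes before energy. In the optimised saddle point the new bond appears as N1-C4 at 1.55 Å at the transition state; the forecast of 1.85 Å for N1-C4 was 0.30 Å too long. The bond from nitrogen to the methylene carbon is found as C9-N1 at 1.94 Å, and here the forecast of 2.05 Å for C9-N1 was 0.11 Å too long, which counts as a hit. The third ring bond to change its drawn connection shows C5-C4 at 2.06 Å.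

The bond orders tell how much of each bond is there. The calculation finds a bond order of 0.81 for N1-C4 and a bond order of 1.34 for C9-C5. For the two breaking bonds, the bond order of C5-C4 at the transition state, 0.38, is smaller than that of C9-N1, 0.46. As shares of the whole change: N1-C4 stands at 68% of its change in bond order at the transition state, C5-C4 stands at 61% of its change in bond order, and C9-N1 stands at 54% of its change in bond order. Over the ring, the three forming and breaking bonds have made 61% of their change in bond order on average. On the position of the saddle point, the blind forecast that the transition state would be central does not hold: this is a late transition state.

Now the energies. The two sides differ by a reaction energy that comes to 9.0 kcal/mol. The back reaction, ethene adding to the carbamic acid, has a reverse barrier of 55.6 kcal/mol above the separate products. In the forward direction the computed result is a barrier above the reactant that comes to 64.6 kcal/mol; the blind forecast of 58.0 kcal/mol for the barrier was 6.6 kcal/mol too low.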